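At the board we have `C[C:6](C)=[N+:4](c1ccccc1Cl)[BH3-:7]>>C[CH:6](C)[N:4](c1ccccc1Cl)[BH2:7]`, and that drawing is enough to begin with. C6 carries two methyl groups and is double-bonded to N4. B7 carries three hydrogens, and H7 is one of them. N4 stands between C6 and B7 and bears a formal positive charge, while the formal negative charge sits on B7. The drawing asks H7 to leave B7 and end up on C6: H7-C6 forms, B7-H7 breaks, and C6-N4 drops to a single bond. N4 keeps its three neighbours throughout.

The group we change sits on N4, an atom next to both C6 and B7. One reactant is `[BH3-][N+](=C(C)C)c1ccccc1Cl`, with the 2-chlorophenyl group, and the other is `[BH3-][N+](=C(C)C)C1CC1`, with the cyclopropyl group. The first group is a six-membered ring with a chlorine on the carbon beside the point of attachment; the second is a three-membered ring. Everything else in the two drawings is identical. So we have some questions to put. What does this one change do to the barrier? How long are the forming and the breaking bond at each saddle point? Where does each reaction end?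

For the energies that come next, the level is ωB97M-V/def2-TZVP//B3LYP-D3(BJ)/def2-SVP in the gas phase and the energies are given in electronic energy, unless something else is named; a barrier is counted from the reactant at its lowest located minimum. With the group on N4 as the one change, going from the cyclopropyl member to the 2-chlorophenyl member raises the barrier in electronic energy above the reactant at its lowest located minimum at ωB97M-V/def2-TZVP//B3LYP-D3(BJ)/def2-SVP in the gas phase by 1.5 kcal/mol, from 23.8 kcal/mol to 25.3 kcal/mol. Beside that stands a second comparison of the two members: the barrier in electronic energy above the reactant at its lowest located minimum at B3LYP-D3(BJ)/def2-SVP in the gas phase for the cyclopropyl member, 25.4 kcal/mol, and that for the 2-chlorophenyl member, 25.1 kcal/mol, are about the same.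

Now to the saddle points themselves, one member beside the other. The bond orders are of Wiberg's kind, in the IAO basis, at B3LYP-D3(BJ)/def2-SVP. The varied group sits on N4, and N4 is bonded to C6, the atom that receives H7. The bond to ask about next is H7-C6. How long is it in each member? H7-C6 at the transition state of the 2-chlorophenyl member, 1.99 Å, is longer than that bond at the transition state of the cyclopropyl member, 1.90 Å. Then comes B7-H7, on the other side of N4. How long is that bond at each saddle point? The optimised structures have 1.99 Å for H7-C6 and 1.25 Å for B7-H7 at the transition state of the 2-chlorophenyl member, and 1.90 Å for H7-C6 and 1.26 Å for B7-H7 at the transition state of the cyclopropyl member. Next we set the members side by side on what else the bonds have done: the two members are about the same in the B7-H7 distance, the mean share of their change in bond order that the two forming and breaking bonds have made and the synchronicity, all at the transition state. How far along the path do the saddle points lie? The transition state is early in both members. And where does the step end, with the former H7 on C6? The reaction energy in electronic energy between the reactant and the product, each at its lowest located minimum at ωB97M-V/def2-TZVP//B3LYP-D3(BJ)/def2-SVP in the gas phase for the cyclopropyl member, -24.0 kcal/mol, and that for the 2-chlorophenyl member, -23.7 kcal/mol, are about the same.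

We come back to the one change on the board. Does the H7-C6 distance at the transition state go along with the barrier in this pair? In this pair the lower barrier in electronic energy above the reactant at its lowest located minimum at ωB97M-V/def2-TZVP//B3LYP-D3(BJ)/def2-SVP in the gas phase goes with the shorter H7-C6 distance at the transition state.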